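Notes to self on this step, for later. Start at the reactant end of the path, where every bond still stands as drawn on the left side of this scheme: `C[CH:7]=[N+:2]=[N-:1].COC[CH:9]=[C:6](C)C>>COC[C@@H:9]1[C@H:7](C)[N:2]=[N:1][C:6]1(C)C`. As drawn, from left to right, this step is a 1,3-dipolar cycloaddition of a diazo compound to an alkene.

The left partner is `C[CH:7]=[N+:2]=[N-:1]`: a chain of C7, N2 and N1, with a methyl group and a hydrogen on C7, a formal plus charge on N2 and a formal minus charge on N1. The right partner is `COC[CH:9]=[C:6](C)C`: C9 carries a hydrogen and a methoxymethyl group, C6 carries two methyl groups, and a double bond joins the two carbons.

Now the right side of the scheme. The product `COC[C@@H:9]1[C@H:7](C)[N:2]=[N:1][C:6]1(C)C` holds a ring of five atoms. Walking round it gives C9, C7, N2, N1, C6 and back to C9. C7, N2 and N1 come from the left partner, C9 and C6 from the right partner. Two new bonds close the ring: C7-C9 forms and N1-C6 forms. C7-N2 drops to a single bond, and C9-C6 drops to a single bond. N2-N1 is drawn double on both sides, and the formal charges on N2 and N1 are gone from the right side. On the ring, C7 keeps its methyl group and hydrogen, C9 keeps its hydrogen and methoxymethyl group, and C6 keeps both methyl groups. The drawing fixes the configuration at C7 and C9.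

Unless something else is named, an energy here is an electronic energy at B3LYP-D3(BJ)/def2-SVP in the gas phase and a barrier is counted from the complex of the two partners. Bond orders are Wiberg bond orders in the IAO basis and charges are IAO charges.

The atoms to watch are C7 and C9, and N1 and C6. The point at 27% of the stretch of the path in which the bonds change has an electronic energy at B3LYP-D3(BJ)/def2-SVP in the gas phase of 16.6 kcal/mol above the complex of the two partners, with 2.41 Å for C7-C9 (bond order 0.21), 2.37 Å for N1-C6 (0.18).

Where does the transition state lie? The transition state lies at 37% of the stretch of the path in which the bonds change.

How high does it stand? The calculation finds a barrier of 17.8 kcal/mol at B3LYP-D3(BJ)/def2-SVP in the gas phase, in electronic energy, above the complex of the two partners. Beside it stands a barrier of 19.7 kcal/mol at ωB97M-V/def2-TZVP//B3LYP-D3(BJ)/def2-SVP in the gas phase, in electronic energy, above the complex of the two partners.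

How far have the two forming bonds come at the transition state? At the transition state the two forming bonds stand, on average, at 32% of their change in bond order; under 40% counts as early and over 60% as late, so it is early; the per cent of the stretch measures something else, the place on the way. The path runs in one stage.

Stay with C7-C9 and N1-C6. The point at 76% of the stretch of the path in which the bonds change has an electronic energy at B3LYP-D3(BJ)/def2-SVP in the gas phase of 3.2 kcal/mol below the complex of the two partners, with 1.83 Å for C7-C9 (bond order 0.83), 1.90 Å for N1-C6 (0.70). The path goes on beyond the point at 76% of that stretch: the energy there is still 26.0 kcal/mol above the minimum at the product end of the path. The whole step carries a reaction energy of -29.2 kcal/mol at B3LYP-D3(BJ)/def2-SVP in the gas phase, in electronic energy, between the minima at the two ends of the path. With the geometries unchanged, a better level, ωB97M-V/def2-TZVP, gives this step a reaction energy of -38.2 kcal/mol.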